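`CN(C)c1cc[c:9]([C:3](=O)[N:6]=[N+:1]=[N-:4])cc1`

C9-N6 has to be made, and C9-C3 and N6-N1 have to be broken. Those three bonds carry the step `CN(C)c1cc[c:9]([C:3](=O)[N:6]=[N+:1]=[N-:4])cc1>>CN(C)c1cc[c:9]([N:6]=[C:3]=O)cc1.[N:1]#[N:4]`. In the reactant `CN(C)c1cc[c:9]([C:3](=O)[N:6]=[N+:1]=[N-:4])cc1`, the ring carbon C9 is joined to the carbonyl carbon C3, C3 is joined to N6, and N6 starts a chain of three nitrogens, N6, N1 and N4, with a formal positive charge on N1 and a formal negative charge on N4. The dimethylamino group stands on the ring atom opposite C9 and appears unchanged in the drawing of the product.

The product side of the drawing holds two molecules. In the isocyanate `CN(C)c1cc[c:9]([N:6]=[C:3]=O)cc1`, C9 is joined to N6, and C3 has lost its link to the ring. Two further bonds go with this: C3-N6 rises to a double bond, and N1-N4 ends as the triple bond of `[N:1]#[N:4]`. The six-membered ring is the same on both sides. So the ring carbon C9 trades its partner C3 for N6, and N1 and N4 leave as a molecule of nitrogen.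

What is there to see on the way from one drawing to the other? Two conventions come in here, one for the energies and one for the bond orders. Unless something else is named, an energy here is an electronic energy at B3LYP-D3(BJ)/def2-SVP in the gas phase, and a barrier is counted from the minimum at the reactant end of the path. The bond orders are of Wiberg's kind, in the IAO basis.

Where do the atoms stand near the reactant end of the stretch in which these bonds change? The distances to look at are the gap between C9 and N6 and the two links that have to go, C9-C3 and N6-N1. 1% into the stretch of the path in which the bonds change, the electronic energy at B3LYP-D3(BJ)/def2-SVP in the gas phase stands at 17.0 kcal/mol above the minimum at the reactant end of the path; C9-N6 is 2.35 Å long (bond order 0.02), C9-C3 is 1.51 Å long (0.96), N6-N1 is 1.32 Å long (1.36).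

How high is the pass on this path? The climb comes out in the calculation as a 41.0 kcal/mol barrier in electronic energy above the minimum at the reactant end of the path at B3LYP-D3(BJ)/def2-SVP in the gas phase. Right beside it stands a 32.7 kcal/mol barrier in electronic energy above the minimum at the reactant end of the path at ωB97M-V/def2-TZVP//B3LYP-D3(BJ)/def2-SVP in the gas phase.

Where on the path does that pass lie? The transition state comes at 21% of the stretch of the path in which the bonds change. Judged by how far the bond changes have come, the transition state is early.

Which of the three bonds has come furthest at the saddle point? The comparison runs in pairs. N6-N1 is further along than C9-N6 at the transition state, and N6-N1 is further along than C9-C3 at the transition state. Of the two bonds at C9, at the transition state, C9-C3 and C9-N6 are about equally far along.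

What has become of the three bonds on the product side of the saddle point? The eye goes back to the same three distances. 50% into the stretch of the path in which the bonds change, the electronic energy at B3LYP-D3(BJ)/def2-SVP in the gas phase stands at 16.0 kcal/mol above the minimum at the reactant end of the path; C9-N6 is 1.70 Å long (bond order 0.65), C9-C3 is 1.67 Å long (0.48), N6-N1 is 2.28 Å long (0.04).

At which point of the stretch does each bond pass its own mark? Each of the three has one. N6-N1 reaches half of its change at 17% of the stretch of the path in which the bonds change. C9-N6 reaches half of its change at 43% of that stretch. C9-C3 reaches half of its change at 47% of that stretch.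

How many stages does the path have? The path has a single stage.

The last question is one of sequence: do the bonds change together or one after the other? Along the path C9-N6 lags behind N6-N1, and along the path N6-N1 changes before C9-C3.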